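Notes to self on this step. The forecaster could see the structures, the bonds that change, the level and the medium. It could not see a single energy, length or charge from the calculation, so everything it said came from the drawing.

The reaction as drawn: `[BH3-:4][NH3+:5].c1cc([N:1]=[CH2:9])co1>>[BH2:4][NH2:5].c1cc([NH:1][CH3:9])co1`.

As drawn, from left to right, this step is a transfer of two hydrogens from an amine borane to an imine.

Partner A is `[BH3-:4][NH3+:5]`, which bears B4, N5, H5 and H4, and partner B is `[CH2:9]=[N:1]c1ccoc1`, which bears N1 and C9.

Reading the drawing: in partner A, B4 and N5 are joined, with a formal minus on boron and a formal plus on nitrogen. H4 sits on B4 and H5 sits on N5. In partner B, N1 is double-bonded to C9, a methylene end. Partner B also carries a five-membered ring with one oxygen. That ring is attached at N1. Two bonds form, H5-N1 and H4-C9, and two break, H5-N5 and B4-H4. C9-N1 drops to a single bond.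

Now the forecaster's route. The forecaster reasoned that C9 should be electrophilic and receive H4 as a hydride, and that N1 should be basic and receive H5 as a proton. It reasoned that the two transfers would reinforce each other. The forecaster judged that the ring on N1 would slow the proton transfer, and that the same ring would assist the hydride transfer. The forecaster inferred a number for the barrier from that balance. The forecaster argued that the step should be strongly exothermic because a weak boron-hydrogen bond would give way to a carbon-hydrogen bond, a nitrogen-hydrogen bond and a boron-nitrogen double bond. It concluded that the transition state should lie early. The forecaster pictured B4-H4 as strongly lengthened at that point, and it pictured H5-N5 as slightly stretched. It then guessed a length for each of the two.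

On to the calculation, and the climb comes next. For the energies, the level is ωB97M-V/def2-TZVP//B3LYP-D3(BJ)/def2-SVP in the gas phase and the energies are given in electronic energy, unless something else is named; a barrier is counted from the separated molecules. The calculation gives a barrier of 8.0 kcal/mol in electronic energy above the separated molecules at ωB97M-V/def2-TZVP//B3LYP-D3(BJ)/def2-SVP in the gas phase. The blind forecast of 17.0 kcal/mol for the barrier in electronic energy above the separated molecules at ωB97M-V/def2-TZVP//B3LYP-D3(BJ)/def2-SVP in the gas phase lies 9.0 kcal/mol over the calculated value.

Across the whole step there is a reaction energy in electronic energy between the separate, relaxed molecules of the two sides at ωB97M-V/def2-TZVP//B3LYP-D3(BJ)/def2-SVP in the gas phase that comes to -34.0 kcal/mol. What does it cost to bend each partner into shape? The electronic distortion energy of partner B at B3LYP-D3(BJ)/def2-SVP in the gas phase, 9.9 kcal/mol, is smaller than that of partner A, 23.1 kcal/mol. In those shapes the partners meet with an electronic interaction energy of -32.5 kcal/mol between the two distorted partners at the transition state at B3LYP-D3(BJ)/def2-SVP in the gas phase.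

Now the geometry, beginning with the bond to the hydrogen on nitrogen. The path opens with H5-N5 measuring 1.04 Å at the reactant end of the path, and the optimised saddle point has H5-N5 measuring 1.18 Å at the transition state. The forecast of 1.12 Å for H5-N5 is 0.06 Å shorter than the calculated value and counts as a hit.

Then the boron side. Here the path opens with B4-H4 measuring 1.23 Å at the reactant end of the path, and the saddle point has B4-H4 measuring 1.39 Å at the transition state. The forecast of 1.38 Å for B4-H4 is 0.01 Å shorter than the calculated value and counts as a hit.

The new bonds at the saddle point show H5-N1 measuring 1.44 Å and H4-C9 measuring 1.41 Å. The product end has H5-N1 measuring 1.01 Å at the product end of the path and H4-C9 measuring 1.11 Å.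

Next, electrons. By bond order is meant the Wiberg bond order in the IAO basis, by charge the IAO charge, at B3LYP-D3(BJ)/def2-SVP. Between the partners, partner A has given up 0.21 e of charge at the transition state, and partner B has taken up 0.21 e of charge at the transition state. On boron the calculation has -0.35 e on B4 at the reactant end of the path and -0.19 e on B4 at the transition state. On the imine nitrogen it has -0.24 e on N1 at the reactant end of the path and -0.38 e on N1 at the transition state.

For the bonds to the moving hydrogens, the bond order of H5-N1 at the transition state, 0.32, is smaller than that of H4-C9, 0.42. On the donor side, the bond order of B4-H4 at the transition state, 0.52, is smaller than that of H5-N5, 0.58. The two bonds between heavy atoms show a bond order of 1.39 for C9-N1 at the transition state and a bond order of 0.92 for B4-N5.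

How far have the four bonds come? H5-N1 has covered 27% of the way to its product bond order, and H5-N5 has covered 28% of the way to its product bond order. H4-C9 has covered 45% of the way to its product bond order, and B4-H4 has covered 47% of the way to its product bond order. On average the four forming and breaking bonds stand at 37% of their change in bond order, with a synchronicity of 0.83 at the transition state. The blind forecast that the transition state would be early holds: the saddle point is early.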